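The forecaster thought at once of the carbonyl carbon and judged it strongly electrophilic with a borane on its oxygen. The step as drawn: `FC(F)(F)c1cccc(C[CH:5]=[O+:2][BH3-:6])c1>>FC(F)(F)c1cccc(C[CH2:5][O:2][BH2:6])c1`. The step drawn here, read from left to right, is a hydride shift from boron to carbon in the Lewis adduct of a borane and a carbonyl compound.

In the drawing B6 is bonded to O2, O2 carries a positive formal charge and B6 a negative one. The methylene on C5 leads to an aryl ring, and that ring bears the trifluoromethyl group. H6 has to move from B6 to C5: H6-C5 forms, B6-H6 breaks, and C5-O2 drops to a single bond.

The forecaster reasoned that a boron already carrying a negative charge should give up its hydride easily. The forecaster judged that the ring would act only through the methylene, and it thought the trifluoromethyl group would make C5 a slightly better hydride acceptor. The forecaster expected this to lower the barrier a little. The forecaster argued that the step would be strongly downhill, with a weak boron-hydrogen bond and a dative link traded for a carbon-hydrogen bond and a covalent boron-oxygen bond. The forecaster pictured a small cyclic shift of one hydrogen with little movement of the heavy atoms. From these points the forecaster concluded that the barrier should be low. The forecaster expected an early transition state, with the boron-hydrogen bond only partly stretched and the forming carbon-hydrogen bond still long. The forecaster guessed a definite value for the barrier and for each of the two changing distances.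

Now to the calculation, and to the saddle point itself. The optimised structure has a single imaginary frequency of 252i cm-1. Looking at what moves in that mode, of the stretching of the two forming and breaking bonds in the imaginary mode, H6-C5 makes up 99%.

Take the boron side of the shift. The calculation has a B6-H6 distance of 1.22 Å at the reactant end of the path and then a B6-H6 distance of 1.24 Å at the transition state. The forecast of 1.33 Å for B6-H6 came out 0.09 Å too long, which counts as a hit.

The carbon side comes next, with an H6-C5 distance of 2.12 Å. The forecast of 1.48 Å for H6-C5 came out 0.64 Å too short. The same pair of atoms ends with an H6-C5 distance of 1.10 Å at the product end of the path.

Distances are one measure. Bond orders are the next thing to read. The charges are IAO charges and the bond orders are of Wiberg's kind, in the IAO basis, at B3LYP-D3(BJ)/def2-SVP. For the two bonds of the hydrogen shift the calculation has H6-C5 with a bond order of 0.05 at the transition state and B6-H6 with a bond order of 0.89. The two bonds to oxygen come in with C5-O2 with a bond order of 1.56 and B6-O2 with a bond order of 0.53. Setting the bonds of the shift against each other gives a synchronicity of 0.54 at the transition state. Counted as progress, H6-C5 stands at 3% of its change in bond order at the transition state, and B6-H6 stands at 8% of its change in bond order. The two forming and breaking bonds have made 5% of their change in bond order on average. The blind forecast that the transition state would be early holds: the transition state is early. Along the path the bonds change in one stage.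

That leaves the energy of the step. Unless something else is named, an energy here is an enthalpy at ωB97M-V/def2-TZVP on geometries from B3LYP-D3(BJ)/def2-SVP in the gas phase, and a barrier is counted from the minimum at the reactant end of the path. The whole step comes to a -37.2 kcal/mol reaction energy in enthalpy between the minima at the two ends of the path at ωB97M-V/def2-TZVP//B3LYP-D3(BJ)/def2-SVP in the gas phase.

Going from the gas phase to the SMD (solvation model based on density) continuum model of toluene at B3LYP-D3(BJ)/def2-SVP, in electronic energy, raises the barrier, counted from the minimum at the reactant end of the path, by 1.5 kcal/mol. Going from the gas phase to the SMD (solvation model based on density) continuum model of acetonitrile at B3LYP-D3(BJ)/def2-SVP, in electronic energy, raises the barrier, counted from the minimum at the reactant end of the path, by 3.3 kcal/mol.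

Now the height of the climb itself, across the functionals. The barrier in enthalpy above the minimum at the reactant end of the path in the gas phase, always with the saddle point and the minima on both sides as optimised at B3LYP-D3(BJ)/def2-SVP, comes to 13.7 kcal/mol at B3LYP-D3(BJ)/def2-SVP, 13.9 kcal/mol at B3LYP/6-31G(d), 12.7 kcal/mol at PBE0-D3(BJ)/def2-SVP, 11.7 kcal/mol at ωB97X-D/6-311+G(d,p) and 11.9 kcal/mol at ωB97M-V/def2-TZVP. The blind forecast of 8.0 kcal/mol for the barrier in enthalpy above the minimum at the reactant end of the path at ωB97M-V/def2-TZVP//B3LYP-D3(BJ)/def2-SVP in the gas phase came out 3.9 kcal/mol too low.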